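From `CO[C:8]1=[N:7][C@H:2](c2cccc(C#N)c2)[CH2:9]1>>CO[C:8](/[N:7]=[CH:2]/c1cccc(C#N)c1)=[CH2:9]`, the one bond to break is C9-C2. No new bond has to be made. The step drawn here, read from left to right, is a four-electron ring opening of a 1-azetine.

The reactant is a four-membered ring of C8, N7, C2 and C9, drawn with a double bond between C8 and N7 and single bonds along the other three sides. C8 carries the methoxy group through its oxygen and has no hydrogen. C2 is the stereocentre: it holds one hydrogen and a phenyl ring with a cyano group meta to the point of attachment. C9 is the ring's methylene, with two hydrogens beside its two ring neighbours. Neither side of the reaction carries a formal charge, and the two sides are isomers: one molecule goes in, one comes out, and every hydrogen stays on its carbon.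

Now the changes. C9-C2 breaks, and that is the one connection lost. No bond on the list is a new connection between atoms, so the other three changes are changes of order between atoms already bonded. C9-C8 rises to a double bond. N7-C2 rises to a double bond. C8-N7 drops to a single bond.

What is new in `[CH2:9]=[C:8](/[N:7]=[CH:2]/c1cccc(C#N)c1)OC` is an open chain running C9, C8, N7, C2, with a double bond at each end of it. C9 is now a terminal methylene, and the stereocentre at C2 is gone: that carbon bears its hydrogen and the aryl ring, with a defined geometry drawn about its double bond to N7.

In this class one molecule passes through the saddle point; level, geometries and harmonic frequencies: B3LYP-D3(BJ)/def2-SVP, gas phase; both barriers count from the reactant at its lowest located minimum. Added here is the change in zero-point energy, the energy that a molecule's vibrations keep even at absolute zero. This reaction's barrier: 29.5 kcal/mol in electronic energy, 27.7 kcal/mol with zero-point energy; the correction is -1.8 kcal/mol. In the 329 reactions counted for this class the median correction is -1.8 kcal/mol, four in five from -2.1 kcal/mol to -1.5 kcal/mol. A margin of 0.3 kcal/mol around the electronic barrier less 1.8 kcal/mol took in at least four in five of these reactions: keep it for a further reaction. Here: 29.5 kcal/mol less 1.8 kcal/mol leaves 27.7 kcal/mol, against 27.7 kcal/mol computed: 0.0 kcal/mol apart, inside the margin.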